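`Br[C:4]([CH:9]=[CH2:7])=[CH2:1].CO/[CH:8]=[CH:6]/[N+](=O)[O-]`

Two new carbon-carbon bonds have to be made here, from the diene ends C1 and C7 to the alkene carbons C6 and C8, and no bond has to break outright. C7-C9, C4-C1 and C6-C8 drop to single bonds, and C9-C4 rises to a double bond. The diene `Br[C:4]([CH:9]=[CH2:7])=[CH2:1]` carries bromine on C4. The alkene `CO/[CH:8]=[CH:6]/[N+](=O)[O-]` carries the methoxy group on C8 and the nitro group on C6.

The fork lies in which end meets which carbon. On the para pairing, C7-C6 and C1-C8 form, as in `Br[C:4]([CH:9]=[CH2:7])=[CH2:1].CO/[CH:8]=[CH:6]/[N+](=O)[O-]>>CO[C@H:8]1[CH2:1][C:4](Br)=[CH:9][CH2:7][C@@H:6]1[N+](=O)[O-]`. C7 and C9 then stand between the nitro carbon and the bromo carbon in the six-membered ring. On the meta pairing, C7-C8 and C1-C6 form, as in `Br[C:4]([CH:9]=[CH2:7])=[CH2:1].CO/[CH:8]=[CH:6]/[N+](=O)[O-]>>CO[C@@H:8]1[CH2:7][CH:9]=[C:4](Br)[CH2:1][C@H:6]1[N+](=O)[O-]`, and C1 alone stands between those two carbons. Methoxy and nitro stay on neighbouring ring carbons either way. Each pairing also goes by two names, endo and exo, and that makes four paths for the same two starting molecules.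

As someone who has to plan around the bromide, I want plain answers to a few questions. How far have the new bonds come at each transition state? How high is each barrier? How far apart do the four lie? Bond orders are Wiberg bond orders in the IAO basis, at B3LYP-D3(BJ)/def2-SVP, and for the energies, the level is ωB97M-V/def2-TZVP//B3LYP-D3(BJ)/def2-SVP in the gas phase and the energies are given in electronic energy, unless something else is named; a barrier is counted from the separated molecules.

Take the endo para path. C7-C6 has made 33% of its change in bond order at the transition state of the endo para path, and C1-C8 has made 42% of its change in bond order. This structure has a synchronicity of 0.89 at the transition state of the endo para path. The calculation assigns this path a barrier of 23.0 kcal/mol in electronic energy above the separated molecules at ωB97M-V/def2-TZVP//B3LYP-D3(BJ)/def2-SVP in the gas phase on the endo para path.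

Keep the pairing and change the name to exo. C7-C6 has made 33% of its change in bond order at the transition state of the exo para path, and C1-C8 has made 44% of its change in bond order. Here the structure has a synchronicity of 0.86 at the transition state of the exo para path. This path comes to a barrier of 22.1 kcal/mol in electronic energy above the separated molecules at ωB97M-V/def2-TZVP//B3LYP-D3(BJ)/def2-SVP in the gas phase on the exo para path.

Now switch the pairing, staying with exo. C7-C8 has made 41% of its change in bond order at the transition state of the exo meta path, and C1-C6 has made 36% of its change in bond order. The computed structure has a synchronicity of 0.94 at the transition state of the exo meta path. For this path the calculation has a barrier of 21.9 kcal/mol in electronic energy above the separated molecules at ωB97M-V/def2-TZVP//B3LYP-D3(BJ)/def2-SVP in the gas phase on the exo meta path.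

The endo form of the meta pairing remains. C7-C8 has made 40% of its change in bond order at the transition state of the endo meta path, and C1-C6 has made 36% of its change in bond order. This saddle point has a synchronicity of 0.94 at the transition state of the endo meta path. The path shows a barrier of 24.2 kcal/mol in electronic energy above the separated molecules at ωB97M-V/def2-TZVP//B3LYP-D3(BJ)/def2-SVP in the gas phase on the endo meta path.

Now the four go side by side, beginning with the two exo paths. The barrier in electronic energy above the separated molecules at ωB97M-V/def2-TZVP//B3LYP-D3(BJ)/def2-SVP in the gas phase of the exo para path and that of the exo meta path lie 0.2 kcal/mol apart, which counts as about the same. The exo meta path and the exo para path lie too close to name a winner. How do the two endo paths stand against them? The barrier in electronic energy above the separated molecules at ωB97M-V/def2-TZVP//B3LYP-D3(BJ)/def2-SVP in the gas phase on the exo meta path, 21.9 kcal/mol, is lower than that on the endo para path, 23.0 kcal/mol. The barrier in electronic energy above the separated molecules at ωB97M-V/def2-TZVP//B3LYP-D3(BJ)/def2-SVP in the gas phase on the exo para path, 22.1 kcal/mol, is lower than that on the endo meta path, 24.2 kcal/mol. The highest barrier in electronic energy above the separated molecules at ωB97M-V/def2-TZVP//B3LYP-D3(BJ)/def2-SVP in the gas phase in the series is 24.2 kcal/mol, on the endo meta path, and the series spans a range of 2.3 kcal/mol between the lowest and the highest value of the barrier in electronic energy above the separated molecules at ωB97M-V/def2-TZVP//B3LYP-D3(BJ)/def2-SVP in the gas phase in the series.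

Where do these structures sit on the way from the two molecules to the ring? The transition state is early in all four paths. Looking again at the two new bonds of one structure, C7-C8 and C1-C6 are about equally far along at the transition state of the exo meta path.

One question remains, on the ring products themselves: how much energy comes out once the ring has closed? In rising order of the reaction energy in electronic energy between the separate, relaxed molecules of the two sides at ωB97M-V/def2-TZVP//B3LYP-D3(BJ)/def2-SVP in the gas phase: the endo para path, -46.1 kcal/mol, and the exo para path, -46.1 kcal/mol, and the endo meta path, -45.7 kcal/mol, and the exo meta path, -45.7 kcal/mol, about the same.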